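The bond to be made in `CC/[N:8]=[C:6](\C)[CH-:7][N+:5]#[C:3]CC(C)C>>CC[n:8]1[c:6](C)[cH:7][n:5][c:3]1CC(C)C` is C3-N8, and no bond has to be broken. The step drawn here, read from left to right, is a ring closure of a C-imidoyl nitrile ylide to an imidazole. The reactant is an open chain whose five reacting atoms run N8, C6, C7, N5, C3. N8 carries an ethyl group and is drawn with a double bond to C6. C6 carries a methyl group and a single bond to C7. C7 carries one hydrogen and the formal negative charge. N5 carries the formal positive charge; it has a single bond to C7 and a triple bond to C3. C3 stands at the other end of the chain and carries an isobutyl group. C3-N8 joins the two chain ends, so a five-membered ring closes. In the same step C3-N5 drops to a double bond, C6-N8 drops to a single bond and C7-C6 rises to a double bond. In the imidazole, N8 bears the ethyl group and two ring bonds, C3 bears the isobutyl group and has N8 and N5 as its ring neighbours, and the formal charges are gone. Both barriers start from the reactant at its lowest located minimum; B3LYP-D3(BJ)/def2-SVP is the level of geometries, harmonic frequencies and energies alike; the gas is ideal, 1 atm, 298.15 K; in this class one molecule passes through the saddle point. A free energy of activation holds more than the electronic barrier: the changes in zero-point energy and thermal enthalpy, and the entropy change times minus the temperature. This step has an electronic barrier of 2.1 kcal/mol; in free energy it stands at 2.2 kcal/mol: a correction of +0.1 kcal/mol. By itself the entropy term is +1.0 kcal/mol: on one molecule's way to the saddle point, translation and nearly all rotation stay as they were. The median of the corrections over 77 counted steps of this class is +0.6 kcal/mol; between +0.1 kcal/mol and +1.2 kcal/mol lie four of five; the step told here lies at the lower end of that range. The class's lesson for a further step: electronic barrier plus 0.6 kcal/mol for the barrier in free energy; a margin of 0.6 kcal/mol covered at least four in five counted steps. 2.1 kcal/mol plus 0.6 kcal/mol makes 2.7 kcal/mol; computed: 2.2 kcal/mol; the gap, 0.5 kcal/mol, lies inside the margin.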